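What sits on the reacting atoms? The larger partner is `C/C(=C\N)C(N)=O`, with its reacting atoms labelled in `C/[C:3]([C:2](N)=[O:9])=[CH:1]\N`. C1 is an alkene carbon that carries an amino group and one hydrogen. Its neighbour C3 carries a methyl group and is joined to C2. C2 is the carbon of an amide group, with a second amino group on it and O9 as its oxygen. The other partner is dihydrogen, `[H][H]`.

Which bonds must change to reach `C/[C:3](=[C:2](\N)[OH:9])[CH2:1]N`? The chain runs from C1 through C3 and C2 to O9, and each of its two ends takes one hydrogen. C1-Ha forms, O9-Hb forms, and Hb-Ha breaks. In the drawn structures C2-O9 drops to a single bond, C2-C3 rises to a double bond, and C1-C3 drops to a single bond. With the two hydrogens, the four chain atoms close a ring of six atoms at the transition state.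

What would one expect from the structures alone? The forecaster reasoned that the amino group on C1 pushes its lone pair along the chain into the carbonyl group, so that O9 would gather negative charge and C1 would take on positive character. It reasoned that the amino group on C2 adds to the charge on O9. Dihydrogen was therefore expected to split unevenly, with Hb going as a proton to oxygen and Ha as a hydride to carbon. The forecaster thought that this polarization would help, but that the strong bond of dihydrogen would have to stretch with scant return from the new bonds, so the climb should stay costly. The oxygen end was expected to engage first, with the transfer to carbon expected afterwards. The forecaster argued that the bond of dihydrogen must be largely broken before either new bond is strong, so the saddle point should come late. It pictured a single saddle with smooth motion beyond it, so the path should run in one stage.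

How are the quantities counted? For the energies, what follows is electronic energy at B3LYP-D3(BJ)/def2-SVP in the gas phase wherever nothing else is named, with each barrier counted from the complex of the two partners. For the bonds, bond orders are Wiberg bond orders in the IAO basis.

Where do the two hydrogens stand on the way up? The calculation gives that at 27% of the stretch of the path in which the bonds change the electronic energy at B3LYP-D3(BJ)/def2-SVP in the gas phase is 23.8 kcal/mol above the complex of the two partners, with C1-Ha at 2.01 Å (bond order 0.06), O9-Hb at 1.56 Å (0.14), Hb-Ha at 0.79 Å (0.82).

How high is the top? The calculation gives a 37.8 kcal/mol barrier in electronic energy above the complex of the two partners at B3LYP-D3(BJ)/def2-SVP in the gas phase. Beside it stands a 41.3 kcal/mol barrier in electronic energy above the complex of the two partners at ωB97M-V/def2-TZVP//B3LYP-D3(BJ)/def2-SVP in the gas phase. On the height: the blind forecast of 48.0 kcal/mol for the barrier in electronic energy above the complex of the two partners at B3LYP-D3(BJ)/def2-SVP in the gas phase came out 10.2 kcal/mol too high.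

Where on the path does the top lie? By the calculation, the transition state comes at 60% of the stretch of the path in which the bonds change. On its position: the blind forecast that the transition state would be late does not hold: judged by how far the bond changes have come, the transition state is central.

What do the same three distances look like beyond the top? The calculation gives that at 75% of the stretch of the path in which the bonds change the electronic energy at B3LYP-D3(BJ)/def2-SVP in the gas phase is 32.2 kcal/mol above the complex of the two partners, with C1-Ha at 1.51 Å (bond order 0.61), O9-Hb at 1.04 Å (0.66), Hb-Ha at 1.25 Å (0.17).

Do the two new bonds come in a sequence? On the sequence: the blind forecast that O9-Hb would change before C1-Ha along the path has the numbers leaning in its favour: they put O9-Hb ahead, though not by enough on every measure for a firm call.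

Is there any pause along the way? On the shape of the path: the forecast that the path would run in one stage holds: along the path the bonds change in one stage.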